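Methyl member: `C/[CH:5]=[CH:3]/CO.C[C:6](=[O:10])[O:4][OH:7]>>C[C@@H:5]1[C@@H:3](CO)[O:7]1.C[C:6]([OH:10])=[O:4]`. Trifluoromethyl member: `C/[CH:5]=[CH:3]/CO.FC(F)(F)[C:6](=[O:10])[O:4][OH:7]>>C[C@@H:5]1[C@@H:3](CO)[O:7]1.FC(F)(F)[C:6]([OH:10])=[O:4]`. Taken from left to right as drawn, the one reaction is an epoxidation of an alkene by a peracid (the Prilezhaev reaction) and so is the other.

Single change between the two drawings: the group on C6 is a methyl group in the methyl member and a trifluoromethyl group in the trifluoromethyl member. Left-hand side of each: the alkene, with a methyl group on C5 and a hydroxymethyl group on C3, plus the peracid, which is peracetic acid in the methyl member and trifluoroperacetic acid in the trifluoromethyl member. Right-hand side of each: an epoxide and a carboxylic acid, acetic acid for the methyl member and trifluoroacetic acid for the trifluoromethyl member. The epoxide is a three-membered ring of two carbons and one oxygen. Bonds, for both members: C5-O7 and C3-O7 form, so O7 now bridges the two alkene carbons, and H7-O10 forms. O7-H7 and O7-O4 break. C5-C3 drops to a single bond, O4-C6 rises to a double bond, and C6-O10 drops to a single bond. Note for later: the changed group stands directly on C6, an atom whose bonds change, on both sides. On the left C6 belongs to the peracid, on the right to the acid. The epoxide, with O7 in it, holds no part of the changed group.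

The same structures, those optimised in the gas phase, are used in both media; two reaction energies within 1.0 kcal/mol of each other are too close to call; otherwise the more negative one is named as the lower; either member's reaction energy is a difference between the separate, relaxed molecules of the two sides: right-hand side less left-hand side; the level B3LYP-D3(BJ)/def2-SVP and electronic energy are common to the four reaction energies. The methyl member has a reaction energy of -52.5 kcal/mol in the gas phase, the trifluoromethyl member one of -56.1 kcal/mol, so that the trifluoromethyl member lies 3.6 kcal/mol lower. For the reaction energy in a conductor-like polarizable continuum model of acetonitrile the calculation returns -53.8 kcal/mol for the methyl member and -58.7 kcal/mol for the trifluoromethyl member, so that the trifluoromethyl member lies 4.9 kcal/mol lower. The difference, the trifluoromethyl member's reaction energy less the methyl member's, is what a formal exchange would cost or give: the trifluoromethyl member's reaction forwards together with the methyl member's backwards. On going from the gas phase to the conductor-like model of acetonitrile the reaction energy of the methyl member shifts by -1.3 kcal/mol, the one of the trifluoromethyl member by -2.6 kcal/mol; the difference was -3.6 kcal/mol and becomes -4.9 kcal/mol: a change of 1.3 kcal/mol. From 412 reactions of this class 570 pairs were formed and counted: this change of medium shifts a reaction energy by 2.7 kcal/mol and the difference within a pair by 0.3 kcal/mol, median sizes; in eight pairs out of ten the difference changes by at most 0.8 kcal/mol; for the 314 pairs that can be ranked in the gas phase, the ranking in the conductor-like model of acetonitrile is the same in 288, reversed in none and too close to call in 26; this pair was itself counted. If the pair is a new one of this class, no correction is applied: the difference in the gas phase is taken over in the conductor-like model of acetonitrile, and eight times out of ten that misses by 0.8 kcal/mol or less; in 288 of the 314 ranked pairs the lower member stays the same; the 0.3 kcal/mol of a difference compares with 2.7 kcal/mol for a reaction energy on its own: at least double; the accuracy of the continuum model is not what these counts test. Carried over unchanged, this pair's difference would be off by 1.3 kcal/mol, outside the 0.8 kcal/mol allowed; and the trifluoromethyl member keeps the lower reaction energy from the gas phase to the conductor-like model of acetonitrile.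

How often such an estimate holds was counted on some computed cases of the class; for further cases it may hold less often.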